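`C[C@@H:3]1C[O:6][C:2](=O)[NH:9]1>>C[C@@H:3]1C[O:6]1.O=[C:2]=[NH:9]` is the first reaction of this case, and `C[C:13](N)([NH2:4])[CH:5](O)[CH:12](O)[CH2:8]O>>[H]/[N:4]=[C:13](\C)N.O/[CH:12]=[CH:5]\O.O[CH3:8]` is the second reaction. When a cyclic carbamate opens into an epoxide and isocyanic acid, and a geminal diamine with a triol chain comes apart into an amidine, an enediol and methanol, which of the two has the higher barrier, and does the gap between them read the same in electronic energy and in free energy?

The reactant of the first reaction is a cyclic carbamate, a five-membered ring with a methyl group on one of its carbons. Going round the ring from the methyl-bearing carbon C3, one meets a methylene carbon, the ring oxygen O6, the carbonyl carbon C2 and the ring nitrogen N9, which is joined back to C3. C2 bears a doubly bonded oxygen outside the ring, and N9 bears one hydrogen. The other hydrogens all stand on carbon: three on the methyl group, one on C3 and two on the methylene carbon. Of the five bonds in the ring, three change. C3-N9 breaks, and C2-O6 breaks. C3-O6 forms, joining the ring oxygen to the methyl-bearing carbon. N9-C2 rises to a double bond. One bond forms and two break, and no bond to hydrogen appears among them. At the saddle point the reacting atoms form a ring of four atoms, C3, N9, C2 and O6, and all of these changes belong to the same step. Two molecules stand at the end. C3, the methylene carbon and O6 now make a three-membered ring, an epoxide that still carries the methyl group on C3. C2 and N9 leave with the carbonyl oxygen and the hydrogen on N9 as isocyanic acid, in which C2 has a double bond on each side, one to oxygen and one to N9.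

The second reaction starts from an acyclic molecule, a geminal diamine that carries a triol chain. C13 bears four groups: a methyl group, an amino group, the amino group of N4 and the chain carbon C5. N4 bears two hydrogens, and one of them is H4. C5 and C12 each bear one hydroxyl group and one hydrogen, and C12 is joined to C8, a methylene carbon with a hydroxyl group of its own. Counted with the methyl group, the carbon chain has five atoms. Here one bond forms and three break. N4-H4 breaks, C13-C5 breaks, and C12-C8 breaks. C8-H4 forms, and H4 passes from nitrogen to carbon. C13-N4 rises to a double bond, and C5-C12 rises to a double bond. At the saddle point the reacting atoms form a ring of six atoms: H4, N4, C13, C5, C12 and C8. Three molecules stand at the end. C13 and N4, with the methyl and amino groups, make an amidine in which N4 keeps its other hydrogen. C5 and C12 make an enediol with the two hydroxyl groups they bore from the start. C8 keeps its hydroxyl group, takes up H4 and ends as methanol. The chain of five carbons has been cut at two places into units of two, two and one carbon.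

Both reactions are neutral throughout, with no formal charge in any drawn structure. In each, exactly one bond forms, and each bond that rises to a double bond stands next to a bond that breaks. Nitrogen takes part in both, while oxygen is among the reacting atoms of the first reaction alone. The new bond joins carbon to oxygen in the first reaction and carbon to hydrogen in the second. Laid next to each other, the two drawings can be compared by the atoms at their changing bonds and by the molecules on each side of the arrow: in the second reaction a hydrogen is among the atoms whose bonds form or break, in the first reaction none is; both start from one molecule and end as more than one; the two are paired because their electronic barriers lie within 5.0 kcal/mol, their heavy atoms within three, they share no molecule and are not of one class. Much else separates the drawings too. The first reaction starts from a ring and builds a ring, with a carbamate on the left of the arrow; the second reaction starts from an open chain and builds none, with two amino groups on one carbon and three hydroxyl groups along the chain. The hydroxyl groups of the second reaction stand outside the reacting atoms, and all of them reach the products intact.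

All barriers here stand at ωB97M-V/def2-TZVP on geometries from B3LYP-D3(BJ)/def2-SVP in the gas phase; each barrier is counted from the minimum at the reactant end of the path. A frequency calculation at B3LYP-D3(BJ)/def2-SVP gives the zero-point and thermal terms; the temperature is 298.15 K. For the first reaction, in kcal/mol: 95.7 in electronic energy, 91.4 with zero-point energy, 92.0 as an enthalpy, 90.7 as a free energy (harmonic, 1 atm), 90.9 as a free energy (low modes after Grimme, 1 M). From electronic energy to free energy, the second reaction's barrier in kcal/mol reads 99.7 (electronic energy), 94.2 (zero-point energy added), 94.7 (enthalpy), 92.9 (free energy, harmonic, 1 atm), 93.4 (free energy, low modes after Grimme, 1 M).

Each drawing has a single molecule on the left of its arrow. A move of the standard state from 1 atm to 1 M changes neither free-energy barrier: one species goes in and one saddle point comes out in each reaction. Apart from the standard state, the last step moves the first reaction's barrier by +0.2 and the second's by +0.5 kcal/mol: the low modes' treatment after Grimme.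

The second reaction's barrier is the higher in both: by 4.0 kcal/mol in electronic energy and by 2.5 kcal/mol in free energy (low modes after Grimme, 1 M), a gap narrower by 1.5 kcal/mol. Zero-point energy gives +1.2, the step to enthalpy +0.1, the step to free energy +0.5 and the last step -0.3 kcal/mol to the first reaction's barrier less the second's: in sum +1.5 kcal/mol, from -4.0 kcal/mol in electronic energy to -2.5 kcal/mol in free energy (low modes after Grimme, 1 M); a plus raises the first reaction's barrier against the second's. The largest of the four parts is that of zero-point energy; in 81 of every 100 pairs of this kind (a hydrogen at the changing bonds in one reaction alone; both from one molecule to more than one) drawn as this one is, computed alike, in which one step leads at all, the same step leads. With zero-point energy the second reaction's barrier changes by -5.5 and the first reaction's by -4.3 kcal/mol: the lower step, by 1.2 kcal/mol, is the second reaction's.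

N4-H4, the bond that breaks at nitrogen, stands in the amino group on C13 of the second reaction as drawn. Above 2,500 cm-1 the first reaction has seven modes in the reactant and seven at the saddle point, the second fourteen and thirteen; in both the first count equals the number of bonds to hydrogen atoms; N4-H4, the one bond to hydrogen that breaks in the second reaction, stands beside one such mode that is missing at its saddle point; the first reaction has no bond to hydrogen that breaks and keeps every such mode. Bonds to hydrogen run through both drawings, on carbon and nitrogen in the first reaction and on carbon, nitrogen and oxygen in the second: of the two zero-point steps the modes above 2,500 cm-1 give +0.2 in the first reaction and -4.8 kcal/mol in the second, 5.0 kcal/mol apart, the lower in the second reaction; all other modes together give -4.5 in the first and -0.7 kcal/mol in the second. In this pair the hydrogen that moves belongs to the second reaction, where it passes from nitrogen to carbon: the zero-point step is the lower where a hydrogen is among the atoms whose bonds form or break, as in 82 of 100 pairs of this kind; here every pair of the kind is counted, whichever step leads, and only the two zero-point steps are compared. The modes above 2,500 cm-1 are the stretches of the bonds to hydrogen; in the second reaction the hydrogen whose bond breaks has no such stretch at the saddle point, and that stretch's zero-point energy comes off the barrier; the modes above 2,500 cm-1 put 5.0 kcal/mol between the two zero-point steps, and all other modes together take back 3.8 kcal/mol of it.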